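Which bonds change when this nitrone meets this nitrile, and what sits at each reacting atom?

Let us begin with the groups on those atoms, as the drawing gives them: `CC[N+:1](=[CH2:4])[O-:8].Fc1cc(F)cc([C:7]#[N:5])c1>>CC[N:1]1[CH2:4][N:5]=[C:7](c2cc(F)cc(F)c2)[O:8]1`. As drawn, from left to right, this step is a 1,3-dipolar cycloaddition of a nitrone to a nitrile.

Take the left side atom by atom. The nitrone `[CH2:4]=[N+:1]([O-:8])CC` has a chain of three reacting atoms: C4, N1 and O8. C4 is a methylene end, carrying two hydrogens and doubly bonded to N1. N1 bears the ethyl group and a formal positive charge. O8 is bonded to N1 alone and carries a formal negative charge.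

Now the second molecule. The nitrile `[N:5]#[C:7]c1cc(F)cc(F)c1` is a benzene ring with a cyano group and two fluorines. In the cyano group, C7 is joined to the ring and triply bonded to N5, and N5 has no other neighbour. Both ring carbons flanking the one that bears C7 carry hydrogen, and each fluorine stands meta to the cyano group.

On the right stands a single molecule, `CC[N:1]1[CH2:4][N:5]=[C:7](c2cc(F)cc(F)c2)[O:8]1`. It contains a five-membered ring that runs N1, C4, N5, C7, O8 and back to N1. Two bonds form: C4-N5 joins the methylene carbon to the nitrile nitrogen, and O8-C7 joins the oxygen to the nitrile carbon. No atom leaves its partner in the drawing. C4-N1 drops to a single bond. N5-C7, triple on the left, is drawn as a double bond in the ring. The formal charges on N1 and O8 are gone.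

One set of geometries, optimised at B3LYP-D3(BJ)/def2-SVP, serves both levels; the energies are electronic, in the gas phase; each reaction energy is taken between the separate, relaxed molecules of the two sides. This step's reaction energy is -29.7 kcal/mol at B3LYP-D3(BJ)/def2-SVP and -21.8 kcal/mol at B3LYP-D3(BJ)/def2-TZVP: a shift of +7.9 kcal/mol. For this class (67 counted steps), the median shift is +7.3 kcal/mol and eight of ten fall between +6.0 kcal/mol and +8.2 kcal/mol; among those counted, this step lies inside that span. For a further step of this class, its reaction energy at B3LYP-D3(BJ)/def2-SVP plus 7.3 kcal/mol stands for the one at B3LYP-D3(BJ)/def2-TZVP, give or take 1.3 kcal/mol, that span's farthest reach from its median; the margin is on the shift between the two levels alone, not on how accurate either level is. Worked on this step, -29.7 kcal/mol plus 7.3 kcal/mol makes -22.4 kcal/mol, where B3LYP-D3(BJ)/def2-TZVP gives -21.8 kcal/mol; the two values lie 0.6 kcal/mol apart, inside the margin.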